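Look at one azide and swap a single group: the ethyl group of `CCN=[N+]=[N-]` gives way to the methylsulfonyl group of `CS(=O)(=O)N=[N+]=[N-]`. The partner stays `C#Cc1ccco1` in both reactions. Here is the ethyl reaction as drawn, with its labels: `CC[N:2]=[N+:4]=[N-:1].c1coc([C:9]#[CH:3])c1>>CC[n:2]1[n:4][n:1][cH:3][c:9]1-c1ccco1`. Can you find the reacting atoms? N2 carries the group, N4 is the middle nitrogen, and N1 is the end nitrogen. C3 is the alkyne carbon with the hydrogen, and C9 is the alkyne carbon with the furan ring. Two bonds form, N2-C9 and N1-C3. The product has a new ring of five atoms.

Now notice where the change sits: directly on N2, an atom that gains a bond in this step. That leaves you three questions. What does the swap do to the barrier? What happens to each new bond at the transition state? And where does the step end?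

All the energies here share one convention: the setting, unless another is named: electronic energy, ωB97M-V/def2-TZVP//B3LYP-D3(BJ)/def2-SVP, the gas phase, with a barrier measured from the separated molecules. In the calculation, going from the methylsulfonyl member to the ethyl member lowers the barrier in electronic energy above the separated molecules at ωB97M-V/def2-TZVP//B3LYP-D3(BJ)/def2-SVP in the gas phase by 1.5 kcal/mol, from 19.5 kcal/mol to 18.0 kcal/mol.

Now open up the two transition states. For the bonds, the bond orders are of Wiberg's kind, in the IAO basis, at B3LYP-D3(BJ)/def2-SVP. Start at N2, the atom that carries the group you changed. In the optimised structures, N2-C9 at the transition state of the methylsulfonyl member, 2.32 Å, is longer than that bond at the transition state of the ethyl member, 2.26 Å. What about N1-C3, at the opposite end of the azide? Here, N1-C3 at the transition state of the ethyl member, 2.11 Å, is longer than that bond at the transition state of the methylsulfonyl member, 2.05 Å.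

How do the two distances stand inside one structure? N1-C3 at the transition state of the methylsulfonyl member, 2.05 Å, is shorter than N2-C9, 2.32 Å. Likewise, N1-C3 at the transition state of the ethyl member, 2.11 Å, is shorter than N2-C9, 2.26 Å. How far has each bond come in the ethyl member? N1-C3 and N2-C9 are about equally far along at the transition state of the ethyl member. Across the pair, the two members are about the same in the share of its change in bond order that N2-C9 has made and the share of its change in bond order that N1-C3 has made, all at the transition state. As for the place on the path, the transition state is early in both members.

Where does the step end? At the product side, the reaction energy in electronic energy between the separate, relaxed molecules of the two sides at ωB97M-V/def2-TZVP//B3LYP-D3(BJ)/def2-SVP in the gas phase for the ethyl member, -76.0 kcal/mol, is lower than that for the methylsulfonyl member, -64.6 kcal/mol. Now take a second pair of barriers: the barrier in electronic energy above the separated molecules at B3LYP-D3(BJ)/def2-SVP in the gas phase for the methylsulfonyl member, 11.9 kcal/mol, and that for the ethyl member, 11.7 kcal/mol, are about the same.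

Does the N2-C9 distance at the transition state go along with the barrier?

In this pair the lower barrier in electronic energy above the separated molecules at ωB97M-V/def2-TZVP//B3LYP-D3(BJ)/def2-SVP in the gas phase goes with the shorter N2-C9 distance at the transition state.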